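The question: in the step `CC(=O)[N-:7][N+:3](C)=[CH2:6].N#C[CH:9]=[CH2:5]>>CC(=O)[N:7]1[N:3](C)[CH2:6][C@@H:9](C#N)[CH2:5]1`, which bonds change between the labelled atoms, and how high is the barrier in two kinds of calculation?

In `CC(=O)[N-:7][N+:3](C)=[CH2:6]` the reacting end N7 carries an acetyl group, attached through its carbonyl carbon, and the formal negative charge. N7 is bonded to N3, which carries a methyl group and the formal positive charge. N3 is doubly bonded to C6, a methylene end with two hydrogens and no other substituent. In `N#C[CH:9]=[CH2:5]` the double bond joins C9 and C5. C9 carries the cyano group and one hydrogen, and C5 is a methylene end with two hydrogens. The step drawn here, read from left to right, is a 1,3-dipolar cycloaddition of an azomethine imine to an alkene.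

The three-atom unit of the azomethine imine is N7, N3 and C6, with N7 and C6 as its termini. The two-atom unit of the alkene is C9 and C5. Two bonds form in this step: C6-C9 joins the methylene end of the azomethine imine to the cyano-bearing carbon of the alkene, and N7-C5 joins the acetyl-bearing nitrogen to the methylene end of the alkene. C6-N3 drops to a single bond, and C9-C5 drops to a single bond. The transition state of this step has the exo shape.

The product `CC(=O)[N:7]1[N:3](C)[CH2:6][C@@H:9](C#N)[CH2:5]1` is a neutral five-membered ring with its two nitrogens side by side. N7 now bears the acetyl group and the new bond to C5, and N3 keeps its methyl group. C9 bears the cyano group, one hydrogen and the new bond to C6, and it is a stereocentre as drawn.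

Barriers from the separated molecules, in electronic energy, in the gas phase, on geometries optimised at B3LYP-D3(BJ)/def2-SVP. This step's barrier is 7.0 kcal/mol at M06-2X/def2-TZVP and 7.1 kcal/mol at ωB97M-V/def2-TZVP: it moves by +0.1 kcal/mol. That move has a median of -0.2 kcal/mol in its class (95 steps computed alike) and runs from -0.7 kcal/mol to +0.1 kcal/mol in eight of ten: this step lies at the upper edge of that span. A small median move, -0.2 kcal/mol: on a next step of this class computed alike allow for 0.5 kcal/mol around the barrier at M06-2X/def2-TZVP with the median added: so near the sum came to the barrier at ωB97M-V/def2-TZVP in eight of ten or more of these steps. Held against this step: the sum, 6.8 kcal/mol, lies 0.3 kcal/mol from the barrier at ωB97M-V/def2-TZVP, 7.1 kcal/mol: inside the allowance.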